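In the reactant `C/[C:5](O[CH2:1]O)=[C:9](/C)[NH2:6]` the carbon C1 carries a hydroxyl group, the hydrogen H1 and an ether oxygen, and that oxygen links it to C5. C5 bears a methyl group and is drawn with a double bond to C9, which holds a second methyl group and the amino nitrogen N6 with its hydrogen H6. The products are `[H]/[N:6]=[C:9](\C)[C:5]1(C)O[CH:1]1O` and `[H][H]`. In the first of them C1, C5 and the ether oxygen make up a ring of three atoms, and N6 is drawn with a double bond to C9. Four bonds are made or lost: C1-H1 breaks, N6-H6 breaks, H6-H1 forms and C1-C5 forms. On the drawing C5-C9 drops to a single bond and C9-N6 rises to a double bond. The reacting atoms H1, C1, C5, C9, N6 and H6 form a ring of six atoms at the transition state.

From the structures alone, the forecaster reasoned that expelling dihydrogen from a carbon-hydrogen and a nitrogen-hydrogen bond should be costly, since the new bond between the hydrogens would pay back only once they are close. The forecaster thought that the small oxygen ring and the trade of the enamine for an imine would make the step energetically unfavourable, and it reasoned that the transition state should therefore lie toward the product side. It expected a very high barrier on the same grounds. On the sequence, the forecaster pictured H1 leaving as a hydride-like fragment and pairing with H6, so that C1 would take on positive character. Only then, it reasoned, would C5 attack C1, so that H6-H1 would change before C1-C5 and the path would run in two stages through a single transition state.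

Two conventions are needed to follow the path: what follows is electronic energy at B3LYP-D3(BJ)/def2-SVP in the gas phase wherever nothing else is named, with each barrier counted from the minimum at the reactant end of the path, and by bond order is meant the Wiberg bond order in the IAO basis, by charge the IAO charge. The place to look at the start of the stretch is the gap between the two hydrogens and the gap between the two carbons: 1% into the stretch of the path in which the bonds change, the electronic energy at B3LYP-D3(BJ)/def2-SVP in the gas phase stands at 58.3 kcal/mol above the minimum at the reactant end of the path; H6-H1 is 1.69 Å long (bond order 0.02), C1-C5 is 1.91 Å long (0.11), C1-H1 is 1.12 Å long (0.88), N6-H6 is 1.03 Å long (0.89). The summit of the path is a barrier of 91.3 kcal/mol in electronic energy above the minimum at the reactant end of the path at B3LYP-D3(BJ)/def2-SVP in the gas phase. A single-point refinement on the same geometry yields a barrier of 95.4 kcal/mol in electronic energy above the minimum at the reactant end of the path at ωB97M-V/def2-TZVP//B3LYP-D3(BJ)/def2-SVP in the gas phase. On the height, the blind forecast of 65.0 kcal/mol for the barrier in electronic energy above the minimum at the reactant end of the path at B3LYP-D3(BJ)/def2-SVP in the gas phase lies 26.3 kcal/mol under the calculated value.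

Where on the path does this summit stand? The transition state comes at 39% of the stretch of the path in which the bonds change. The blind forecast that the transition state would be late does not hold: judged by how far the bond changes have come, the transition state is central.

The next question is how the changes at C1 are distributed. For the two bonds at this carbon, along the path C1-H1 and C1-C5 change together. Regarding the dihydrogen bond and the ring closure: the blind forecast that H6-H1 would change before C1-C5 along the path stays open: the calculation does not settle it. As to the number of stages, the forecast that the path would run in two stages does not hold: along the path the bonds change in one stage.

What remains is to inspect the same four distances at the product end, where dihydrogen is leaving the closed three-membered ring: 99% into the stretch of the path in which the bonds change, the electronic energy at B3LYP-D3(BJ)/def2-SVP in the gas phase stands at 50.9 kcal/mol above the minimum at the reactant end of the path; H6-H1 is 0.78 Å long (bond order 0.92), C1-C5 is 1.55 Å long (0.87), C1-H1 is 2.30 Å long (0.01), N6-H6 is 1.89 Å long (0.07).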